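Begin with the ring of six atoms in which the bonds change, and read it off the reaction as drawn: `CC(=O)N[c:1]1o[cH:8][cH:6][cH:5]1.C1COC([CH:9]=[O:4])O1>>CC(=O)N[C@:1]12O[C@H:8]([CH:6]=[CH:5]1)[C@H:9](C1OCCO1)[O:4]2`. Which atoms are they? C1, C5, C6 and C8 belong to the five-membered ring of `CC(=O)N[c:1]1[cH:5][cH:6][cH:8]o1`. That ring holds its oxygen between C1 and C8, and C1 carries the nitrogen of the acetyl amide. C9 and O4 are the carbon and the oxygen of the aldehyde group of `[O:4]=[CH:9]C1OCCO1`, and C9 also carries a five-membered ring with two oxygens in it.

What has to happen? Two bonds form: C8-C9 and C1-O4. C9-O4 drops to a single bond. C8-C6 drops to a single bond, C5-C1 drops to a single bond, and C6-C5 rises to a double bond. The result is `CC(=O)N[C@@]12C=C[C@@H](O1)[C@H](C1OCCO1)O2`, and the shape of the transition state is endo. The step drawn here, read from left to right, is a hetero-Diels-Alder reaction of a diene with a heterodienophile.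

So how high is the barrier? And what does that word mean once you can count from more than one place, at more than one level? Let us settle the terms: energies are given in electronic energy at ωB97M-V/def2-TZVP//B3LYP-D3(BJ)/def2-SVP in the gas phase and a barrier is counted from the separated molecules, unless something else is named. On those terms the saddle point of this step lies at an 11.5 kcal/mol barrier above the separated molecules, in electronic energy at ωB97M-V/def2-TZVP//B3LYP-D3(BJ)/def2-SVP in the gas phase.

From where are you counting, though? The two molecules can also meet and form a complex, and you can start the count there. Start from that complex and the calculation has a 17.3 kcal/mol barrier above the complex of the two partners, in electronic energy at ωB97M-V/def2-TZVP//B3LYP-D3(BJ)/def2-SVP in the gas phase. How far apart do the two zeros lie? Counted from the complex of the two partners the barrier in electronic energy at B3LYP-D3(BJ)/def2-SVP in the gas phase is 8.9 kcal/mol higher than counted from the separated molecules. The depth of the complex is no sharp number here: in a double-zeta basis close partners borrow each other's basis functions, and that lowers both the complex and the transition state by a few kcal/mol against the separated molecules.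

Now turn to the second choice. Keep every structure as it is and change only the method that prices it. What do you get? The barrier in electronic energy above the separated molecules in the gas phase, always with the saddle point and the minima on both sides as optimised at B3LYP-D3(BJ)/def2-SVP, comes to 8.7 kcal/mol at B3LYP-D3(BJ)/def2-SVP, 12.0 kcal/mol at M06-2X/6-311+G(d,p), 12.6 kcal/mol at ωB97X-D/6-311+G(d,p), 14.7 kcal/mol at ωB97X-D/def2-TZVP and 11.5 kcal/mol at ωB97M-V/def2-TZVP. And what is each shift, set against the level of the geometry? From B3LYP-D3(BJ)/def2-SVP to M06-2X/6-311+G(d,p)//B3LYP-D3(BJ)/def2-SVP the barrier, counted from the separated molecules, rises by 3.3 kcal/mol; both barriers are in electronic energy in the gas phase. Next, from B3LYP-D3(BJ)/def2-SVP to ωB97X-D/6-311+G(d,p)//B3LYP-D3(BJ)/def2-SVP the barrier, counted from the separated molecules, rises by 3.9 kcal/mol; both barriers are in electronic energy in the gas phase. Then comes the last pairing: from B3LYP-D3(BJ)/def2-SVP to ωB97X-D/def2-TZVP//B3LYP-D3(BJ)/def2-SVP the barrier, counted from the separated molecules, rises by 6.0 kcal/mol; both barriers are in electronic energy in the gas phase.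

Where does the step lead, then? The path has a reaction energy of 7.0 kcal/mol between the minima at the two ends of the path, in electronic energy at B3LYP-D3(BJ)/def2-SVP in the gas phase. It also has a reaction energy of -0.4 kcal/mol between the minima at the two ends of the path, in electronic energy at ωB97M-V/def2-TZVP//B3LYP-D3(BJ)/def2-SVP in the gas phase.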